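Here is the step, an aryl iodide meeting a copper complex: `O=c1/c(=C/c2cc[c:3]([I:1])cc2)sc2ncnn12.[Cu:2]<-1(<-[n]2ccc(C(C)(C)C)cc2-c2[n]1ccc(c2)C(C)(C)C)[N:4]1C(=O)CCC1>>[Cu:2]<-1([I:1])([N:4]2C(=O)CCC2)([c:3]2ccc(/C=c3\sc4n(c3=O)ncn4)cc2)<-[n]2ccc(cc2-c2cc(C(C)(C)C)cc[n]21)C(C)(C)C`

By the drawing, Cu2-C3 and Cu2-I1 form while C3-I1 breaks. In kind, the step is an oxidative addition of an aryl halide to a neutral copper complex. At the start Cu2 holds di-tert-butylbipyridine and a deprotonated pyrrolidinone. The source of both energies and geometries is OrbMol v2, which is a neural network potential. The pyrrolidinone is a five-membered ring bonded to Cu2 through N4, with a carbonyl beside that nitrogen. Iodine I1 sits on C3 of a benzene ring, and the para position carries an alkylidene link to a five-membered ring holding sulfur and a carbonyl, fused to a five-membered ring with three nitrogens. At the start the two molecules make up one complex. The aryl halide is not yet bound to Cu2 at the start, and its approach is part of the climb. The complex was taken as a singlet throughout.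

The forecaster had the drawing, the kind of step, the method and a note on the starting form, and no number. The forecaster read the copper as a two-electron donor, with the amide nitrogen N4 giving the main push, tempered by the carbonyl beside it. It judged the tert-butyl groups too far from the metal to do more than add some electron density. It took the para alkylidene heterocycle, with its carbonyl and electron-poor fused azole, as lowering the carbon-iodine antibonding orbital, which favoured a concerted three-centre saddle with charge flowing from Cu2 to the arene and a barrier below that of a plain iodoarene. Against this it weighed copper's resistance to further oxidation, a crowded five-coordinate product, and a strong C3-I1 bond only partly repaid by the new bonds, and it called the step uphill. With nothing around the complex to stabilise the charge separation, and a start in which the arene perhaps lay stacked against the complex, it settled on a sizeable barrier. It reasoned that an uphill step pointed to a somewhat late saddle, with Cu2-C3 almost formed and C3-I1 well stretched.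

OrbMol v2 was fitted to ωB97M-V/def2-TZVPD; a small network trained at that level on similar steps corrected its electronic energies. Zero-point energy is left out of the electronic energies. Counting starts at the starting form, with gas-phase electronic energy. The route passes over a saddle point 31.5 kcal/mol above the start. The barrier is counted from a single conformer and arrangement of the partners, and a lower one is not ruled out. The guess for the barrier, 26.0 kcal/mol, lay 5.5 kcal/mol too low. The second minimum sits 25.2 kcal/mol above the first. For the end minus the start the guess stood at 10.0 kcal/mol, 15.2 kcal/mol too low. From the product, the route back crosses a return barrier of 6.3 kcal/mol.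

Now the geometry, starting with the bond that breaks. C3-I1 is 2.09 Å in the first minimum, 2.41 Å in the transition structure and 3.03 Å in the second minimum. The guess of 2.45 Å for C3-I1 at the saddle ended up 0.04 Å too long. Next comes the new carbon bond to copper. Cu2-C3 goes from 2.04 Å in the transition state to 1.90 Å in the second minimum. The guess for Cu2-C3 in the transition state, 2.00 Å, came out 0.04 Å too short. Cu2-I1 is 2.53 Å at the transition state and 2.49 Å in the second minimum. Cu2-N4 is 1.97 Å at the saddle point and 1.90 Å in the second minimum. The angle C3-Cu2-I1 passes from 63° at the transition state to 86° in the second minimum, and the angle N4-Cu2-C3 is 93° in the transition state and 84° in the second minimum. One nitrogen of the chelating ligand is held only loosely by copper once this step has ended.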